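Bonds to make in `C=CC[N+:5](=[CH2:1])[O-:6].CC[C:8](C)=[CH2:9]>>C=CC[N:5]1[CH2:1][C@:8](C)(CC)[CH2:9][O:6]1`: C1-C8 and O6-C9. Those two are the whole list of new bonds. C1-N5 drops to a single bond, C8-C9 drops to a single bond, and no bond is drawn as breaking outright. That drawing is the allyl case, but the labels carry over to all four members. The dipole's carbon C1 goes to C8, the substituted alkene carbon, and O6 goes to C9, the alkene's methylene end. The reacting atoms make a ring of five atoms at the transition state. Walking round the product `C=CC[N:5]1[CH2:1][C@:8](C)(CC)[CH2:9][O:6]1`: N5, C1, C8, C9, O6, back to N5. C8 ends up with four carbon neighbours: C1, C9, the methyl carbon and the ethyl carbon.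

The alkene `[CH2:9]=[C:8](C)CC` is common to all four members. Note for later: the ethyl group on C8 belongs to the alkene and is a separate thing from the ethyl group on N5 in one of the members.

What varies is the group on N5, in `C=CC[N+:5](=[CH2:1])[O-:6]` (allyl), `[CH2:1]=[N+:5]([O-:6])C1CC1` (cyclopropyl), `[CH2:1]=[N+:5]([O-:6])CC` (ethyl) and `[CH2:1]=[N+:5]([O-:6])CC(=O)OC` ((methoxycarbonyl)methyl). N5 is the middle atom of the dipole, with C1 and O6 as its neighbours, and it takes part in neither new bond. The group therefore stands directly on the forming ring, at the one ring atom that gains no new bond.

Sorting by what is drawn: the allyl, ethyl and (methoxycarbonyl)methyl groups all put a methylene on N5. One atom further out, the allyl group has a carbon-carbon double bond, the ethyl group a methyl and the (methoxycarbonyl)methyl group its ester group. The cyclopropyl group is the separate case: N5 is attached directly to a carbon of a three-membered ring.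

Open questions. How high is the barrier for each member? Does the atom attached to N5 make a difference, or the atoms beyond it? What else changes from member to member?

Heights next. Unless something else is named, barriers are counted from the separated molecules and given in electronic energy, in the gas phase, at ωB97M-V/def2-TZVP//B3LYP-D3(BJ)/def2-SVP. Setting the allyl group against the ring-bearing cyclopropyl group, the barrier in electronic energy above the separated molecules at ωB97M-V/def2-TZVP//B3LYP-D3(BJ)/def2-SVP in the gas phase for the cyclopropyl member, 17.7 kcal/mol, is higher than that for the allyl member, 16.6 kcal/mol. For the other two groups, each with its methylene on N5, the barrier in electronic energy above the separated molecules at ωB97M-V/def2-TZVP//B3LYP-D3(BJ)/def2-SVP in the gas phase for the ethyl member, 17.1 kcal/mol, and that for the (methoxycarbonyl)methyl member, 17.1 kcal/mol, are about the same. Across the four, the spread comes out as a range of 1.1 kcal/mol between the lowest and the highest value of the barrier in electronic energy above the separated molecules at ωB97M-V/def2-TZVP//B3LYP-D3(BJ)/def2-SVP in the gas phase in the series.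

A second set of barriers belongs beside these. The calculation has a barrier for the allyl member of 11.2 kcal/mol in electronic energy above the separated molecules at B3LYP-D3(BJ)/def2-SVP in the gas phase. Next to it stands a barrier for the cyclopropyl member of 12.4 kcal/mol in electronic energy above the separated molecules at B3LYP-D3(BJ)/def2-SVP in the gas phase. Then comes a barrier for the ethyl member of 11.5 kcal/mol in electronic energy above the separated molecules at B3LYP-D3(BJ)/def2-SVP in the gas phase. The set also holds a barrier for the (methoxycarbonyl)methyl member of 10.1 kcal/mol in electronic energy above the separated molecules at B3LYP-D3(BJ)/def2-SVP in the gas phase. Its spread is a range of 2.3 kcal/mol between the lowest and the highest value of the barrier in electronic energy above the separated molecules at B3LYP-D3(BJ)/def2-SVP in the gas phase in the series.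

One quantity at a time now, starting with the energy of the whole step. Does the reaction energy change from member to member? The drawn product of the allyl case stands at a reaction energy for the allyl member of -32.1 kcal/mol in electronic energy between the separate, relaxed molecules of the two sides at ωB97M-V/def2-TZVP//B3LYP-D3(BJ)/def2-SVP in the gas phase. Beside it comes a reaction energy for the cyclopropyl member of -31.1 kcal/mol in electronic energy between the separate, relaxed molecules of the two sides at ωB97M-V/def2-TZVP//B3LYP-D3(BJ)/def2-SVP in the gas phase. Next is a reaction energy for the ethyl member of -30.5 kcal/mol in electronic energy between the separate, relaxed molecules of the two sides at ωB97M-V/def2-TZVP//B3LYP-D3(BJ)/def2-SVP in the gas phase. The ester-bearing group gives a reaction energy for the (methoxycarbonyl)methyl member of -34.8 kcal/mol in electronic energy between the separate, relaxed molecules of the two sides at ωB97M-V/def2-TZVP//B3LYP-D3(BJ)/def2-SVP in the gas phase.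

Then the geometry of the saddle point. How far apart are the atoms of the two new bonds there? The optimised structures have 2.15 Å for C1-C8 and 2.12 Å for O6-C9 at the transition state of the allyl member, next to 2.11 Å for C1-C8 and 2.12 Å for O6-C9 at the transition state of the cyclopropyl member. The other pair of structures has 2.15 Å for C1-C8 and 2.12 Å for O6-C9 at the transition state of the ethyl member, next to 2.13 Å for C1-C8 and 2.13 Å for O6-C9 at the transition state of the (methoxycarbonyl)methyl member.

Distances are one measure and bond orders another. By bond order is meant the Wiberg bond order in the IAO basis, at B3LYP-D3(BJ)/def2-SVP. How far have the forming bonds come at the saddle point? On average the two forming bonds stand at 40% of their change in bond order at the transition state of the allyl member. On average the two forming bonds stand at 42% of their change in bond order at the transition state of the cyclopropyl member. On average the two forming bonds stand at 40% of their change in bond order at the transition state of the ethyl member. On average the two forming bonds stand at 40% of their change in bond order at the transition state of the (methoxycarbonyl)methyl member.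

How evenly do the two new bonds change? The calculation reports a synchronicity of 0.95 at the transition state of the allyl member, alongside a synchronicity of 0.93 at the transition state of the cyclopropyl member. The remaining two have a synchronicity of 0.94 at the transition state of the ethyl member, alongside a synchronicity of 0.94 at the transition state of the (methoxycarbonyl)methyl member.

Where does each saddle point stand on its path? The transition state of the allyl member is early, while the transition state of the cyclopropyl member is central. Likewise, the transition state of the ethyl member is central, while the transition state of the (methoxycarbonyl)methyl member is early.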